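What happens to the barrier of this cycloaddition when the group on the alkyne is changed from difluoromethyl to cyanomethyl?

Start with what the drawing shows: `COc1ccc([CH:6]=[N+:4]=[N-:9])cc1.FC(F)[C:8]#[CH:1]>>COc1ccc([C@H:6]2[N:4]=[N:9][CH:1]=[C:8]2C(F)F)cc1`. The diazo partner `COc1ccc([CH:6]=[N+:4]=[N-:9])cc1` has a methoxyphenyl group on C6, and the alkyne `[CH:1]#[C:8]C(F)F` has its difluoromethyl group on C8. The other member has the same diazo partner and the alkyne `[CH:1]#[C:8]CC#N`, with the cyanomethyl group on the same C8. Two bonds form, C6-C8 and N9-C1, and they close a ring of five atoms: C6, N4, N9, C1 and C8. C8-C1 is triple in the alkyne and double in the product, and C6-N4 is double in the diazo partner and single in the product. The one change sits directly on C8, an atom that takes a new bond. In the difluoromethyl group both fluorines stand on the carbon attached to C8. In the cyanomethyl group that attached carbon is a methylene, and the cyano group hangs on it.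

The forecaster reasoned that the methoxyphenyl group would make the diazo partner electron-rich, and that donation into the alkyne would govern the step. The forecaster expected the more electron-poor alkyne to have the lower barrier. The forecaster argued that the two fluorines would withdraw through a single bond, and that the cyano group would pull only through the intervening methylene. It concluded that the difluoromethyl member should have the lower barrier. The forecaster thought the saturated carbon in both groups would damp the difference between the two members.

Unless something else is named, an energy here is an electronic energy at ωB97M-V/def2-TZVP on geometries from B3LYP-D3(BJ)/def2-SVP in the gas phase and a barrier is counted from the separated molecules. On the order of the two members: the blind forecast that the difluoromethyl member would have the lower barrier holds: the barrier in electronic energy above the separated molecules at ωB97M-V/def2-TZVP//B3LYP-D3(BJ)/def2-SVP in the gas phase for the difluoromethyl member, 10.2 kcal/mol, is lower than that for the cyanomethyl member, 11.6 kcal/mol. The blind forecast of 1.3 kcal/mol for the gap by which the difluoromethyl member would lie below the other, both barriers taken in electronic energy above the separated molecules at ωB97M-V/def2-TZVP//B3LYP-D3(BJ)/def2-SVP in the gas phase, came out 0.1 kcal/mol too small, which counts as a hit. The barrier in electronic energy above the separated molecules at ωB97M-V/def2-TZVP//B3LYP-D3(BJ)/def2-SVP in the gas phase of the difluoromethyl member lies 1.4 kcal/mol below that of the cyanomethyl member.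

Now to the transition states. By bond order is meant the Wiberg bond order in the IAO basis, at B3LYP-D3(BJ)/def2-SVP. The varied group stands on C8. The bond to ask about is C6-C8, then its partner N9-C1. The calculation finds that at the transition state of the difluoromethyl member, C6-C8 and N9-C1 are about equally far along. Across the pair, the two members are about the same in the mean share of their change in bond order that the two forming bonds have made, the share of its change in bond order that C6-C8 has made, the share of its change in bond order that N9-C1 has made and the synchronicity, all at the transition state. On where the saddle point sits along the path, the transition state is early in both members.

The step ends in the ring drawn above, and for that end the reaction energy in electronic energy between the separate, relaxed molecules of the two sides at ωB97M-V/def2-TZVP//B3LYP-D3(BJ)/def2-SVP in the gas phase for the difluoromethyl member, -57.9 kcal/mol, is lower than that for the cyanomethyl member, -56.7 kcal/mol. A last look at the two barriers: the barrier in electronic energy above the separated molecules at B3LYP-D3(BJ)/def2-SVP in the gas phase for the difluoromethyl member, 6.2 kcal/mol, is lower than that for the cyanomethyl member, 8.1 kcal/mol.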